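On the left of `C[C:1]#[N+:6][CH2-:5].C1COC([C:8]#[N:2])O1>>C[C:1]1=[N:6][CH2:5][N:2]=[C:8]1C1OCCO1`, a methyl group sits on C1 of the nitrile ylide `[CH2-:5][N+:6]#[C:1]C`, and N6, with its formal positive charge, stands between C1 and C5, a methylene end with a formal negative charge. The partner, the nitrile `[N:2]#[C:8]C1OCCO1`, has C8 triply bonded to N2, and C8 also carries a five-membered ring of three carbons and two oxygens, attached through the ring carbon that lies between the two oxygens. The step drawn here, read from left to right, is a 1,3-dipolar cycloaddition of a nitrile ylide to a nitrile. The product side holds one molecule, `C[C:1]1=[N:6][CH2:5][N:2]=[C:8]1C1OCCO1`. Two bonds form: C1-C8 forms between the methyl-bearing carbon of the ylide and the cyano carbon, and C5-N2 forms between the methylene end and the cyano nitrogen. No bond breaks. The new five-membered ring runs through C1, N6, C5, N2 and C8. C8-N2, triple on the left, is drawn double on the right, and the link between C1 and N6 is likewise drawn triple on the left and double on the right. In the product, the methyl group and the oxygen-bearing ring stand on neighbouring ring atoms, C5 is a methylene between two nitrogens, and no atom carries a formal charge. Each reaction energy is taken between the separate, relaxed molecules of the two sides; both levels are run on one set of geometries, from B3LYP-D3(BJ)/def2-SVP; all energies are electronic energies in the gas phase. This step's reaction energy is -67.9 kcal/mol at B3LYP-D3(BJ)/def2-SVP and -70.8 kcal/mol at ωB97M-V/def2-TZVP; that is a shift of -2.9 kcal/mol. Within the class, over 39 counted steps, the median shift is -2.9 kcal/mol, with eight of ten between -3.7 kcal/mol and -2.3 kcal/mol; this step, one of those counted, lies inside that span. For a further step of this class, the reaction energy at ωB97M-V/def2-TZVP is estimated as the one at B3LYP-D3(BJ)/def2-SVP less 2.9 kcal/mol; 0.8 kcal/mol is the margin (how far that span reaches from its median); such a margin covers the move from one level to the other and says nothing of the error left at the second. On this step -67.9 kcal/mol less 2.9 kcal/mol gives -70.8 kcal/mol, which is the value computed at ωB97M-V/def2-TZVP to the tenth.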